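`C=C[N:5]=[N+:3]=[N-:9].FC(F)(F)C[C:4]#[CH:1]`

The azide carries a vinyl group on N5, the nitrogen at one end of its chain of three. N3, in the middle of the chain, bears a formal positive charge, and N9, at the other end, bears a formal negative charge and no substituent. The alkyne is terminal: C1 carries a hydrogen, and C4 carries a methylene group, which in turn is joined to a trifluoromethyl group. A methylene group thus stands between C4 and the trifluoromethyl group, and the three fluorines sit on that outer carbon. The carbon-carbon double bond of the vinyl group is drawn unchanged on both sides of the step. The step as drawn runs `C=C[N:5]=[N+:3]=[N-:9].FC(F)(F)C[C:4]#[CH:1]>>C=C[n:5]1[n:3][n:9][cH:1][c:4]1CC(F)(F)F`. The step drawn here, read from left to right, is a 1,3-dipolar cycloaddition of an azide to an alkyne. Two bonds form, N5-C4 and N9-C1, each joining an end of the azide chain to one carbon of the alkyne. Which atoms meet can be read off the labels: the substituted nitrogen N5 goes to the substituted carbon C4, and the unsubstituted end N9 goes to C1, the carbon with the hydrogen. The drawn product holds a five-membered ring of three nitrogens and two carbons. The vinyl group stays on a ring nitrogen, the ring carbon next to that nitrogen carries the methylene group, and the other ring carbon keeps its hydrogen.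

Two conventions apply from here on. The setting, unless another is named: electronic energy, B3LYP-D3(BJ)/def2-SVP, the gas phase, with a barrier measured from the complex of the two partners. The charges are IAO charges and the bond orders are of Wiberg's kind, in the IAO basis. The atoms to look at are N5 with C4 and N9 with C1. 25% of the way along the stretch of the path in which the bonds change, the electronic energy at B3LYP-D3(BJ)/def2-SVP in the gas phase lies 18.2 kcal/mol above the complex of the two partners; N5-C4 measures 2.28 Å (bond order 0.19), N9-C1 measures 2.21 Å (0.24). Where does the transition state lie? 31% of the stretch of the path in which the bonds change lies before the transition state. How high does it stand? In the calculation the climb comes out as an 18.7 kcal/mol barrier above the complex of the two partners, in electronic energy at B3LYP-D3(BJ)/def2-SVP in the gas phase. A second level of theory gives a 23.9 kcal/mol barrier above the complex of the two partners, in electronic energy at ωB97M-V/def2-TZVP//B3LYP-D3(BJ)/def2-SVP in the gas phase. How early or late is it? Early or late is judged here by the bond orders: on average the two forming bonds have come 23% of their way at the transition state (early under 40%, late over 60%), which makes it early; the place on the way, in per cent of the stretch, is a second measure. Along the path the bonds change in one stage. N5-C4 and N9-C1 are then the bonds to look at again. 99% of the way along the stretch of the path in which the bonds change, the electronic energy at B3LYP-D3(BJ)/def2-SVP in the gas phase lies 48.1 kcal/mol below the complex of the two partners; N5-C4 measures 1.49 Å (bond order 1.13), N9-C1 measures 1.39 Å (1.28). The point at 99% of that stretch is not the path's end: its energy stands 17.9 kcal/mol above the minimum at the product end of the path. The step has a reaction energy of -66.0 kcal/mol between the minima at the two ends of the path, in electronic energy at B3LYP-D3(BJ)/def2-SVP in the gas phase.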